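Notes to self on one saddle point. The ring to keep in view is the ring of six reacting atoms at the transition state of `c1ccc(S/[CH:6]=[CH:3]/[CH:5]=[CH2:2])cc1.FC(F)[CH:1]=[O:9]>>FC(F)[C@@H:1]1[CH2:2][CH:5]=[CH:3][C@H:6](Sc2ccccc2)[O:9]1`: C2, C5, C3, C6, O9 and C1, in that order around. The step drawn here, read from left to right, is a hetero-Diels-Alder reaction of a diene with a heterodienophile.

Reading the drawing: two bonds form, C2-C1 and C6-O9. C1-O9 drops to a single bond, and C1 keeps its difluoromethyl group. Along the four-carbon chain, C2-C5 and C3-C6 each drop to a single bond, and C5-C3 rises to a double bond. C6 carries the sulfur with its phenyl ring, and that sulfur stays on C6 in the product. The product is a six-membered ring holding one oxygen. The saddle point is endo, with difluoromethyl as the reference group.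

Where the geometries come from: the saddle point and the minima on both sides were optimised at B3LYP-D3(BJ)/def2-SVP, and each other level below is a single point on those geometries.

What is open? How high is the barrier, and what does the reaction energy come to? How far does each number differ once the level changes, and in which direction?

The level is B3LYP-D3(BJ)/def2-SVP in the gas phase, the energies are given in electronic energy and a barrier is counted from the separated molecules, unless something else is named. The step carries a barrier that comes to 5.0 kcal/mol in electronic energy above the separated molecules at B3LYP-D3(BJ)/def2-SVP in the gas phase. Between the two sides the calculation has a -35.1 kcal/mol reaction energy in electronic energy between the separate, relaxed molecules of the two sides at B3LYP-D3(BJ)/def2-SVP in the gas phase. These two numbers are my reference from here on.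

Next comes a change of basis set alone. What does the barrier come to there? This single point yields a barrier that comes to 4.5 kcal/mol in electronic energy above the separated molecules at B3LYP-D3(BJ)/6-31G(d)//B3LYP-D3(BJ)/def2-SVP in the gas phase. For the two sides it has a -35.0 kcal/mol reaction energy in electronic energy between the separate, relaxed molecules of the two sides at B3LYP-D3(BJ)/6-31G(d)//B3LYP-D3(BJ)/def2-SVP in the gas phase. With B3LYP-D3(BJ)/def2-SVP as the reference, B3LYP-D3(BJ)/6-31G(d)//B3LYP-D3(BJ)/def2-SVP moves the barrier, counted from the separated molecules, by no more than 0.5 kcal/mol, in electronic energy in the gas phase: the two values count as about the same.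

The third level in my notes stays on that same basis set. Which numbers belong to it? The single point assigns the step a barrier that comes to 13.4 kcal/mol in electronic energy above the separated molecules at B3LYP/6-31G(d)//B3LYP-D3(BJ)/def2-SVP in the gas phase. The product side comes with a -27.1 kcal/mol reaction energy in electronic energy between the separate, relaxed molecules of the two sides at B3LYP/6-31G(d)//B3LYP-D3(BJ)/def2-SVP in the gas phase. With B3LYP-D3(BJ)/def2-SVP as the reference, B3LYP/6-31G(d)//B3LYP-D3(BJ)/def2-SVP gives a barrier, counted from the separated molecules, that is 8.4 kcal/mol higher, in electronic energy in the gas phase.

Last on the list is a different functional on the original basis set. What do the same two questions get here? The step now carries a barrier that comes to 9.3 kcal/mol in electronic energy above the separated molecules at ωB97X-D/def2-SVP//B3LYP-D3(BJ)/def2-SVP in the gas phase. Between the two sides stands a -39.7 kcal/mol reaction energy in electronic energy between the separate, relaxed molecules of the two sides at ωB97X-D/def2-SVP//B3LYP-D3(BJ)/def2-SVP in the gas phase. With B3LYP-D3(BJ)/def2-SVP as the reference, ωB97X-D/def2-SVP//B3LYP-D3(BJ)/def2-SVP gives a barrier, counted from the separated molecules, that is 4.3 kcal/mol higher, in electronic energy in the gas phase.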